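A forecaster was shown the structures of this step, the bonds that change, the level of theory and the medium, and it saw no number of the calculation. The step as drawn is `O=C([C@H]1C[C@H:2]2[CH:7]=[N:1][C@@H:5]1[N:3]=[N:4]2)C(F)(F)F>>O=C([C@H]1C[CH:2]=[CH:7][N:1]=[CH:5]1)C(F)(F)F.[N:4]#[N:3]`. As drawn, from left to right, this step is a retro-Diels-Alder loss of dinitrogen from the bicyclic adduct of an azine and an alkene.

The drawing alone settles a good deal. In the reactant, C2 and C5 are the bridgeheads, and three links of two atoms each join them: C7 and N1, N4 and N3, and a methylene with the carbon that bears the trifluoromethyl ketone. N4 sits on C2 and N3 sits on C5, with a double bond between the two nitrogens, while C7 and N1 share a second double bond. The two bonds that break are C2-N4 and N3-C5. The two nitrogens leave as `[N:4]#[N:3]`, and N4-N3 goes from a double bond to a triple bond. The remaining six-membered ring is `O=C([C@@H]1[CH:5]=[N:1][CH:7]=[CH:2]C1)C(F)(F)F`: C2-C7 rises to a double bond, C5-N1 rises to a double bond and N1-C7 drops to a single bond. The ketone and its ring carbon change no drawn bond.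

From these structures the forecaster reasoned that dinitrogen would be an exceptionally stable product and that the step should run strongly downhill. It concluded that this pull should place the transition state early. The forecaster expected the forming double bonds of the ring to be still largely undeveloped at the saddle. The forecaster judged that the barrier would be set by the loss of the two carbon-nitrogen bonds against the gain from the tightening nitrogen-nitrogen bond and the incipient conjugation. The forecaster argued that C2 would pass its developing electron deficiency into the neighbouring imine as C2-N4 lengthened, a premise that is probably mistaken, since an imine attached through its carbon is a π acceptor and a poor donor. It expected C2-N4 to be the more advanced of the two bonds and N3-C5 to trail slightly. The forecaster thought that C5 would gain little stabilisation from the nearby ketone. The forecaster pictured both bonds stretched at the saddle with C2-N4 the longer of the pair.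

How high is the climb? Turning to energies, unless something else is named, an energy here is an electronic energy at ωB97M-V/def2-TZVP on geometries from B3LYP-D3(BJ)/def2-SVP in the gas phase and a barrier is counted from the minimum at the reactant end of the path. The calculation gives a barrier of 11.2 kcal/mol at ωB97M-V/def2-TZVP//B3LYP-D3(BJ)/def2-SVP in the gas phase, in electronic energy, above the minimum at the reactant end of the path. The blind forecast of 29.0 kcal/mol for the barrier in electronic energy above the minimum at the reactant end of the path at ωB97M-V/def2-TZVP//B3LYP-D3(BJ)/def2-SVP in the gas phase turned out 17.8 kcal/mol too high. The energy of the whole step appears as a reaction energy of -34.0 kcal/mol at ωB97M-V/def2-TZVP//B3LYP-D3(BJ)/def2-SVP in the gas phase, in electronic energy, between the minima at the two ends of the path.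

The geometry of the saddle comes next, one breaking bond at a time. The optimised structures have C2-N4 at 1.51 Å at the reactant end of the path and C2-N4 at 1.85 Å at the transition state. The forecast of 2.15 Å for C2-N4 turned out 0.30 Å too long. Across the bridge, the geometry shows N3-C5 at 1.51 Å at the reactant end of the path and N3-C5 at 1.80 Å at the transition state. The forecast of 2.05 Å for N3-C5 turned out 0.25 Å too long. N3-C5 at the transition state, 1.80 Å, is shorter than C2-N4, 1.85 Å.

What remains is the electronic side of the saddle, where the charges are IAO charges and the bond orders are of Wiberg's kind, in the IAO basis, at B3LYP-D3(BJ)/def2-SVP. The departing nitrogens carry -0.09 e on N4 at the reactant end of the path and -0.11 e on N3. At the saddle the same atoms carry -0.06 e on N4 at the transition state and -0.07 e on N3. The two breaking bonds stand at a bond order of 0.56 for C2-N4 and a bond order of 0.58 for N3-C5. Between the departing nitrogens the computed structure has a bond order of 2.34 for N4-N3. The ring bonds show a bond order of 1.25 for C2-C7, a bond order of 1.28 for C5-N1 and a bond order of 1.57 for N1-C7.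

The last question is the course of the path and the position of the saddle on it. The path has a single stage, and along the path C2-N4 and N3-C5 change together. C2-N4 has made 40% of its change in bond order at the transition state, and N3-C5 has made 38% of its change in bond order. The two breaking bonds have made 39% of their change in bond order on average, with a synchronicity of 0.97 at the transition state. C2-N4 and N3-C5 are about equally far along at the transition state. The blind forecast that the transition state would be early holds: the transition state is early.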